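Bonds to break in `C[C@H:6]1[CH:3]=[C:9](c2ccc(C(F)(F)F)cc2)[CH2:8][C:2](=O)[O:4]1>>C/[CH:6]=[CH:3]/[C:9](c1ccc(C(F)(F)F)cc1)=[CH2:8].O=[C:2]=[O:4]`: C8-C2 and C6-O4. No new bond forms between atoms that were apart. What gets built is double-bond character along the old ring: C8-C9 rises to a double bond, C3-C6 rises to a double bond, O4-C2 rises to a double bond, and C9-C3 drops to a single bond.

Note to self, redraw the reactant every time: `C[C@H:6]1[CH:3]=[C:9](c2ccc(C(F)(F)F)cc2)[CH2:8][C:2](=O)[O:4]1`. It is a six-membered cyclic ester, and going round the ring the atoms are C2, O4, C6, C3, C9, C8. C2 is the carbonyl carbon and carries the exocyclic oxygen, whose bond to C2 is absent from the list of changes. O4 is the ring oxygen. C6 carries the methyl group and one hydrogen, and it is the stereocentre. C9-C3 is the ring double bond, and C9 carries the phenyl ring with the trifluoromethyl group para to the attachment. C8 is the ring methylene, sitting between C9 and C2.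

Now walk round the ring: each of its six bonds is on the list, so no ring bond stays as it was drawn. Cutting C8-C2 and C6-O4 splits the ring into two fragments. C2 and O4, with the carbonyl oxygen, leave as `O=C=O`. The four carbons C6, C3, C9 and C8 stay joined as the chain of the conjugated diene `[CH2:8]=[C:9](/[CH:3]=[CH:6]/C)c1ccc(C(F)(F)F)cc1`. In that diene C8 is a terminal methylene, C6 is a plain alkene carbon bearing the methyl group, and the stereocentre is gone. The aryl group stays on C9 and the methyl group stays on C6, and neither of those bonds is on the list.

Each number in a solvent rests on single points at the gas-phase geometries, in electronic energy at B3LYP-D3(BJ)/def2-SVP, and is set against the gas phase; the barrier is counted from the minimum at the reactant end of the path; up to 0.5 kcal/mol counts as about the same. The calculation finds a barrier of 32.0 kcal/mol in the gas phase for this step. Acetonitrile lowers the barrier by 2.6 kcal/mol in the conductor-like model and lowers it by 1.7 kcal/mol in SMD. Toluene lowers the barrier by 1.3 kcal/mol in the conductor-like model and lowers it by 0.6 kcal/mol in SMD. Of the two solvents in the conductor-like model, acetonitrile gives the lower barrier, by 1.3 kcal/mol. The charges are IAO charges. The labelled atoms are C2, C3, C6, C8, C9 and O4, the ring atoms as drawn; C8-C2 and C6-O4 break at them, C8-C9, C3-C6 and O4-C2 rise to double bonds, and C9-C3 drops to a single bond. The labelled atoms bear 0.23 e more charge, whatever its sign, at the transition state than at the reactant end of the path. In every 100 steps computed alike whose labelled atoms bear over 0.10 e more charge, signs aside, at the transition state, acetonitrile in the conductor-like model lowers the barrier in 64, raises it in 16 and leaves it about the same in 20: this step belongs to the 64 with the lower barrier; in SMD acetonitrile lowers this step's barrier.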